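`C/[N+:9]([CH2-:2])=[CH:3]/[C:4](C)=O.C/[CH:1]=[CH:6]/OC(F)(F)F`

What happens to the barrier of this cycloaddition when the group on C3 of the dipole changes from vinyl to acetyl?

I start from the drawn reaction of the acetyl member, `C/[N+:9]([CH2-:2])=[CH:3]/[C:4](C)=O.C/[CH:1]=[CH:6]/OC(F)(F)F>>C[N:9]1[CH2:2][C@H:6](OC(F)(F)F)[C@@H:1](C)[C@H:3]1[C:4](C)=O`. The dipole is `[CH2-]/[N+](C)=C\C(C)=O` and the alkene is `C/C=C/OC(F)(F)F`. The vinyl member reads `C=C/[CH:3]=[N+:9](/C)[CH2-:2].C/[CH:1]=[CH:6]/OC(F)(F)F>>C=C[C@@H:3]1[N:9](C)[CH2:2][C@@H:6](OC(F)(F)F)[C@@H:1]1C`, with the dipole `C=C/[CH:3]=[N+:9](\[CH2-:2])C`. Only the group on C3 differs.

I trace the atoms. The dipole runs from C2 through N9 to C3, with N9 as its middle atom. C1 of the alkene carries the methyl group. C6 carries the oxygen of the trifluoromethoxy group. C3-C1 forms and C2-C6 forms. C1-C6 drops to a single bond in both members. C3-N9, drawn double in the dipole, drops to a single bond in both members. The product holds a ring of five atoms.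

Now the place of the change. The varied group sits directly on C3, an atom that gains a bond. In the acetyl member, C4 is the carbonyl carbon joined to C3.

Three things are open. How high is each barrier? Which new bond answers to the change? Where does charge sit on the reacting carbons?

I need energies now, and one convention covers them: the level is ωB97M-V/def2-TZVP//B3LYP-D3(BJ)/def2-SVP in the gas phase, the energies are given in electronic energy and a barrier is counted from the separated molecules, unless something else is named. In the calculation, going from the vinyl member to the acetyl member raises the barrier in electronic energy above the separated molecules at ωB97M-V/def2-TZVP//B3LYP-D3(BJ)/def2-SVP in the gas phase by 3.8 kcal/mol, from 1.9 kcal/mol to 5.7 kcal/mol.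

I look inside each transition state next. By bond order is meant the Wiberg bond order in the IAO basis, by charge the IAO charge, at B3LYP-D3(BJ)/def2-SVP. The group stands on C3. The next bond to ask about is C3-C1. How far has it come in each member? The two members are about the same in the share of its change in bond order that C3-C1 has made and the charge on C6, all at the transition state.

I turn to the other new bond, C2-C6, at the opposite end of the dipole. How far has this one come? The share of its change in bond order that C2-C6 has made at the transition state of the acetyl member, 40%, is larger than that at the transition state of the vinyl member, 33%. Within the acetyl member alone, C2-C6 is further along than C3-C1 at the transition state of the acetyl member. Where on the path do the two saddle points sit? The transition state is early in both members.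

I jump to the end of the path, the finished ring. The reaction energy in electronic energy between the separate, relaxed molecules of the two sides at ωB97M-V/def2-TZVP//B3LYP-D3(BJ)/def2-SVP in the gas phase for the acetyl member, -57.2 kcal/mol, is higher than that for the vinyl member, -70.0 kcal/mol.

Back to the transition states, for the charges on the reacting carbons. I begin at C3, where the group stands: the charge on C3 at the transition state of the vinyl member, -0.13 e, is more positive than that at the transition state of the acetyl member, -0.19 e. At C1, the partner of C3, the charge on C1 at the transition state of the acetyl member, -0.15 e, is more positive than that at the transition state of the vinyl member, -0.18 e. At C2, the opposite end of the dipole, the charge on C2 at the transition state of the vinyl member, -0.23 e, is more negative than that at the transition state of the acetyl member, -0.18 e.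

Does the charge on C2 go along with the barrier here?

In this pair the lower barrier in electronic energy above the separated molecules at ωB97M-V/def2-TZVP//B3LYP-D3(BJ)/def2-SVP in the gas phase goes with the more negative charge on C2 at the transition state.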